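`c1ccc(C[C:7](Cc2ccccn2)=[O+:4][O-:1])nc1`

The bonds to be made and broken are to be read at C7, O1 and O4 in `c1ccc(C[C:7](Cc2ccccn2)=[O+:4][O-:1])nc1>>c1ccc(C[C:7]2(Cc3ccccn3)[O:1][O:4]2)nc1`. As drawn, from left to right, this step is a closure of a carbonyl oxide to a dioxirane. C7-O1 is the one new bond on the product side, and it closes a three-membered ring of C7, O1 and O4. No bond is drawn as broken. C7-O4, double on the reactant side, drops to a single bond. One molecule stands on each side, and the two are isomers built from the same atoms. The molecule on the left is an open chain at its reacting end: C7 has a double bond to O4, and O1 is a terminal oxygen on O4. O4 carries a formal positive charge and O1 a formal negative charge, which leaves the molecule neutral overall. The molecule on the right is a dioxirane with no formal charge on any atom. C7 has three neighbours on the reactant side and four on the product side, the fourth being O1. O1 has one neighbour on the left and two on the right. On both sides C7 bears two identical pyridylmethyl groups, each a methylene carbon joining C7 to the ring carbon next to the nitrogen of a pyridine ring. With two identical groups on it, C7 of the product is no stereocentre. A single level serves throughout, B3LYP-D3(BJ)/def2-SVP in the gas phase, for geometries and harmonic frequencies too; the class is one in which one molecule becomes another; both reaction energies are taken between the reactant and the product, each at its lowest located minimum, the reactant side's energy being taken off the product side's. This step's reaction energy is -18.5 kcal/mol in electronic energy and -17.7 kcal/mol with zero-point energy: a correction of +0.8 kcal/mol. Every vibration keeps some energy even at absolute zero, its zero-point energy, and the correction is the change of that energy; no molecule is gained or lost here, so the correction reflects stiffer or softer vibrations, not more or fewer of them. Over 17,607 computed steps of every class in which one molecule becomes another (up to 26 non-hydrogen atoms), 0.0 kcal/mol is the median correction, and from -0.9 kcal/mol to +1.9 kcal/mol lie four in five; for a step whose class is not counted, that gives the rule by the count of molecules: the electronic reaction energy as it stands, margin 1.9 kcal/mol. Within the class, over 32 counted steps, the correction has its median at +0.6 kcal/mol; +0.3 kcal/mol to +0.8 kcal/mol holds four of five; this step's own correction lies at the upper end of that range. For a further step of the class: add 0.6 kcal/mol to its electronic reaction energy to obtain the one with zero-point energy; margin 0.3 kcal/mol (how far that range reaches from its median: at least four in five of the counted steps stay within that margin); it is the correction's spread that the margin measures: how accurate the reaction energy is at this level is another matter. Worked on this step, the rule by the count of molecules keeps -18.5 kcal/mol; the calculation has -17.7 kcal/mol; the two lie 0.8 kcal/mol apart, inside the count's margin of 1.9 kcal/mol. By the class's rule the estimate is -18.5 kcal/mol plus 0.6 kcal/mol, or -17.9 kcal/mol: a gap of 0.2 kcal/mol to the computed -17.7 kcal/mol, inside that rule's margin of 0.3 kcal/mol; here the class's rule comes nearer.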